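We put the step on the board: `COC(=O)[C:7](=[CH2:6])/[CH:3]=[CH:9]/COC/[CH:2]=[CH:5]/F>>COC(=O)[C:7]1=[CH:3][C@@H:9]2COC[C@@H:2]2[C@@H:5](F)[CH2:6]1`. We read the drawn structures before anything else. The ester group sits on C7, next to the methylene end C6. A fluorine sits on C5. C9 and C2 are tied together by a tether of a methylene, the ether oxygen and a second methylene. The product holds a six-membered carbon ring fused to a five-membered ring that contains the ether oxygen.

As drawn, from left to right, this step is an intramolecular Diels-Alder reaction.

C6-C5 forms and C9-C2 forms, C7-C3 rises to a double bond, and C6-C7, C3-C9 and C5-C2 each drop to a single bond.

What would we say from the drawing alone? The forecaster reasoned that the electronic pairing is not ideal. The forecaster argued that the ester group withdraws from the diene rather than the dienophile. The forecaster judged that the fluorine does little to polarize the dienophile. The barrier was expected to rely mostly on the entropic help of the tether. It should sit in the range of an unactivated intramolecular case. Conjugation of the ester group with the new double bond should lower it somewhat. The fused five-membered ring would add a small cost. Trading two pi bonds for two sigma bonds should be strongly downhill. The cis-fused framework and the lost diene conjugation should pay some of that back.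

Now for the numbers, with one convention on the board: energies are given in electronic energy at ωB97M-V/def2-TZVP//B3LYP-D3(BJ)/def2-SVP in the gas phase, unless something else is named, and a barrier is counted from the reactant at its lowest located minimum. We start from the bare electronic energy, where the cis saddle point carries a barrier in electronic energy above the reactant at its lowest located minimum at ωB97M-V/def2-TZVP//B3LYP-D3(BJ)/def2-SVP in the gas phase that comes to 24.8 kcal/mol.

The blind forecast of 25.0 kcal/mol for the barrier in electronic energy above the reactant at its lowest located minimum at ωB97M-V/def2-TZVP//B3LYP-D3(BJ)/def2-SVP in the gas phase lies 0.2 kcal/mol over the calculated value and counts as a hit.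

We go through the kinds of energy in turn. With zero-point energy included, we write a barrier in electronic energy with zero-point energy above the reactant at its lowest located minimum at ωB97M-V/def2-TZVP//B3LYP-D3(BJ)/def2-SVP in the gas phase that comes to 25.3 kcal/mol. Going from electronic energy to electronic energy with zero-point energy at B3LYP-D3(BJ)/def2-SVP in the gas phase moves the barrier, counted from the reactant at its lowest located minimum, by 0.5 kcal/mol, which counts as about the same. The next kind on the board is enthalpy, with a barrier in enthalpy above the reactant at its lowest located minimum at ωB97M-V/def2-TZVP//B3LYP-D3(BJ)/def2-SVP in the gas phase that comes to 24.0 kcal/mol. For free energy we take the harmonic treatment, which gives a barrier in free energy (harmonic, 1 atm) above the reactant at its lowest located minimum at ωB97M-V/def2-TZVP//B3LYP-D3(BJ)/def2-SVP in the gas phase that comes to 27.9 kcal/mol. Going from electronic energy to free energy (harmonic, 1 atm) at B3LYP-D3(BJ)/def2-SVP in the gas phase raises the barrier, counted from the reactant at its lowest located minimum, by 3.1 kcal/mol. Treating the low modes after Grimme, we write a barrier in free energy (low modes after Grimme, 1 atm) above the reactant at its lowest located minimum at ωB97M-V/def2-TZVP//B3LYP-D3(BJ)/def2-SVP in the gas phase that comes to 26.9 kcal/mol.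

The standard state of a free energy is the reference at which each species is taken: for dissolved molecules, a fixed concentration in place of a fixed gas pressure. On the molar state the harmonic treatment gives a barrier in free energy (harmonic, 1 M) above the reactant at its lowest located minimum at ωB97M-V/def2-TZVP//B3LYP-D3(BJ)/def2-SVP in the gas phase that comes to 27.9 kcal/mol. With low modes after Grimme, that state gives a barrier in free energy (low modes after Grimme, 1 M) above the reactant at its lowest located minimum at ωB97M-V/def2-TZVP//B3LYP-D3(BJ)/def2-SVP in the gas phase that comes to 26.9 kcal/mol.

From where do we count? The minimum at the reactant end of the path is a starting point of its own, and from there we have a barrier in electronic energy above the minimum at the reactant end of the path at ωB97M-V/def2-TZVP//B3LYP-D3(BJ)/def2-SVP in the gas phase that comes to 24.8 kcal/mol.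

Now to where the step leads. The path ends with a reaction energy in electronic energy between the minima at the two ends of the path at ωB97M-V/def2-TZVP//B3LYP-D3(BJ)/def2-SVP in the gas phase that comes to -47.1 kcal/mol. The geometry method gives a reaction energy in electronic energy between the minima at the two ends of the path at B3LYP-D3(BJ)/def2-SVP in the gas phase that comes to -43.7 kcal/mol. The separate molecules give a reaction energy in electronic energy between the separate, relaxed molecules of the two sides at ωB97M-V/def2-TZVP//B3LYP-D3(BJ)/def2-SVP in the gas phase that comes to -47.5 kcal/mol. The blind forecast of -32.0 kcal/mol for the reaction energy in electronic energy between the separate, relaxed molecules of the two sides at ωB97M-V/def2-TZVP//B3LYP-D3(BJ)/def2-SVP in the gas phase lies 15.5 kcal/mol over the calculated value.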